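What actually happens in this step, and how high is its barrier?

Look at the drawing and begin with the groups on the atoms that react: `[H]/N=[C:9](\[N:6]=[C:8](/C)O)[O:2]C>>C[O:2][C:8](C)(O)[N:6]=[C:9]=N`. On the left side of the arrow, C9 carries three things: a methoxy group through O2, a nitrogen with one hydrogen joined by a double bond, and N6 joined by a single bond. N6 is the bridge between the two carbons, and its double bond runs to C8. C8 bears a methyl group and a hydroxyl group. The reactant is an open chain, uncharged, with no ring in it.

Steps of two public data sets, computed anew, with the same pattern of forming, breaking and order-changing bonds between the same elements make up its class.

Now read across the arrow. The same atoms stand on both sides, and no atom joins or leaves. O2 is bonded to C9 on the left and to C8 on the right, and it keeps its methyl group throughout. C8-O2 forms and C9-O2 breaks, in the same step. The reacting atoms C8, N6, C9 and O2 form a ring of four atoms at the saddle point. N6 stays bonded to both carbons, and what changes there is the bond order: C8-N6 drops to a single bond, and C9-N6 rises to a double bond. The hydroxyl group and the methyl group on C8 stay in place, and no bond to hydrogen changes. In the product, C8 is a saturated carbon that bears the methoxy group as its new substituent, and C9 is bonded to two nitrogens and nothing else, each by a double bond, a carbodiimide unit with a hydrogen on its terminal nitrogen.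

Gas phase, electronic energies, barriers from the minimum at the reactant end of the path; the geometries come from B3LYP-D3(BJ)/def2-SVP.

This step's barrier reads 50.0 kcal/mol at M06-2X/def2-TZVP and 47.8 kcal/mol at ωB97M-V/def2-TZVP, a move by -2.2 kcal/mol.

Among the 72 steps of its class computed alike the median move is -3.7 kcal/mol; between -4.5 kcal/mol and -2.5 kcal/mol lie eight of ten: this step lies over the upper end of that span.

What to allow for on a next step of this class computed alike: 1.2 kcal/mol around the barrier at M06-2X/def2-TZVP with the class's median added, as in eight of ten or more of these steps.

This step's own sum, 46.3 kcal/mol, misses its barrier at ωB97M-V/def2-TZVP by 1.5 kcal/mol: more than the allowance; taken as it is, the barrier at M06-2X/def2-TZVP misses that at ωB97M-V/def2-TZVP by 2.2 kcal/mol; this step is itself among the 72 steps counted.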